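At the reactant end of the path, the two partners stand with every bond as drawn. The step is `CC[C:5](C)=[N+:3]=[N-:8].CCCC[C:7]#[CH:1]>>CCCC[C:7]1=[CH:1][N:8]=[N:3][C@@:5]1(C)CC`. The step drawn here, read from left to right, is a 1,3-dipolar cycloaddition of a diazo compound to an alkyne.

The first partner, `CC[C:5](C)=[N+:3]=[N-:8]`, holds a chain of three atoms. C5 carries a methyl and an ethyl group and is double-bonded to N3, N3 bears a formal positive charge, and N8, at the open end of the chain, bears a formal negative charge. The second partner, `CCCC[C:7]#[CH:1]`, is a terminal alkyne: C1 carries the hydrogen, C7 carries the butyl chain, and a triple bond joins the two.

Two bonds form, C5-C7 and N8-C1. The drawn product `CCCC[C:7]1=[CH:1][N:8]=[N:3][C@@:5]1(C)CC` has a ring of five atoms, running C5, C7, C1, N8, N3, and it bears no formal charge. C5-N3 drops to a single bond, and C7-C1 is drawn there as a double bond. C5 ends up bonded to the methyl group, the ethyl group, N3 and C7. Open at this stage are the height of the barrier and the place of the transition state on the path.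

The setting, unless another is named: electronic energy, B3LYP-D3(BJ)/def2-SVP, the gas phase, with a barrier measured from the complex of the two partners. The charges are IAO charges and the bond orders are of Wiberg's kind, in the IAO basis. The atoms to look at are C5 and C7, and with them N8 and C1. The point at 3% of the stretch of the path in which the bonds change has an electronic energy at B3LYP-D3(BJ)/def2-SVP in the gas phase of 9.3 kcal/mol above the complex of the two partners, with 2.63 Å for C5-C7 (bond order 0.07), 2.58 Å for N8-C1 (0.07).

How high is the barrier? The calculation gives a barrier of 15.4 kcal/mol above the complex of the two partners, in electronic energy at B3LYP-D3(BJ)/def2-SVP in the gas phase. Beside it stands a barrier of 17.1 kcal/mol above the complex of the two partners, in electronic energy at ωB97M-V/def2-TZVP//B3LYP-D3(BJ)/def2-SVP in the gas phase.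

Where does the transition state lie? The transition state comes at 32% of the stretch of the path in which the bonds change.

How far have the two forming bonds come at the transition state? The two forming bonds have made 26% of their change in bond order at the transition state, on average: by that measure (under 40% early, over 60% late) it is early; where it lies on the way, in per cent of the stretch, is another measure.

The atoms to read there are again C5 and C7, and N8 and C1. The point at 32% of the stretch of the path in which the bonds change has an electronic energy at B3LYP-D3(BJ)/def2-SVP in the gas phase of 15.4 kcal/mol above the complex of the two partners, with 2.31 Å for C5-C7 (bond order 0.27), 2.28 Å for N8-C1 (0.27).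

The path goes on beyond the point at 32% of that stretch: the energy there is still 67.4 kcal/mol above the minimum at the product end of the path. The step has a -52.0 kcal/mol reaction energy between the minima at the two ends of the path, in electronic energy at B3LYP-D3(BJ)/def2-SVP in the gas phase.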